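`CO[C:5](C)=[C:9]=O.C[CH:2]=[O:8]>>CO[C@@:5]1(C)[C:9](=O)[O:8][C@@H:2]1C`

`CO[C:5](C)=[C:9]=O.FC(F)(F)[CH:2]=[O:8]>>CO[C@@:5]1(C)[C:9](=O)[O:8][C@@H:2]1C(F)(F)F`

One class holds both reactions shown: taken from left to right as drawn, either one is a [2+2] cycloaddition of a ketene with a carbonyl compound to a beta-lactone.

The single change between the two structures is the group on C2: a methyl group in the methyl member, a trifluoromethyl group in the trifluoromethyl member. The left-hand side of each reaction holds two molecules. One is the same ketene in both members: C5 carries a methoxy group and a methyl group and is double-bonded to C9, and C9 is double-bonded to its oxygen. The other is an aldehyde, with C2 double-bonded to O8 and carrying a hydrogen and the group that varies. The right-hand side of each reaction holds one molecule, a beta-lactone with a four-membered ring. That ring is made of C5, C9, O8 and C2. The right-hand side has two bonds that the left-hand side lacks: C5-C2 forms and C9-O8 forms. C5-C9 drops to a single bond, and C2-O8 drops to a single bond; both pairs of atoms stay joined. The group that varies sits directly on C2, an atom whose bonds change, on both sides of the reaction.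

Both reaction energies are defined alike: the difference between the separate, relaxed molecules of the two sides, with the left-hand side subtracted; gas phase and electronic energy are common to the four reaction energies; two reaction energies within 1.0 kcal/mol of each other are too close to call; otherwise the more negative one is named as the lower; structures are not part of the comparison: reactants and products are those optimised at B3LYP-D3(BJ)/def2-SVP for both levels.

At B3LYP/def2-SVP, -36.2 kcal/mol is computed as the reaction energy of the methyl member, -42.1 kcal/mol as that of the trifluoromethyl member; the difference comes to 5.9 kcal/mol, and the lower value belongs to the trifluoromethyl member.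

The methyl member has a reaction energy of -41.8 kcal/mol at B3LYP-D3(BJ)/def2-SVP, the trifluoromethyl member one of -48.2 kcal/mol: a difference of 6.4 kcal/mol, and the trifluoromethyl member lies lower.

On paper, the trifluoromethyl member's reaction forwards and the methyl member's backwards add up to an exchange, whose energy is the trifluoromethyl member's reaction energy less the methyl member's.

Between B3LYP/def2-SVP and B3LYP-D3(BJ)/def2-SVP the shifts in reaction energy are -5.6 kcal/mol for the methyl member, -6.1 kcal/mol for the trifluoromethyl member; the difference between the two changes by 0.5 kcal/mol, from -5.9 kcal/mol to -6.4 kcal/mol.

In this class, where 461 pairs of 357 reactions are counted, by size, reaction energies shift by 5.4 kcal/mol in the median and differences change by 0.9 kcal/mol; eight in ten differences change by no more than 1.5 kcal/mol; 396 pairs can be ranked at B3LYP/def2-SVP, and at B3LYP-D3(BJ)/def2-SVP the ranking is unchanged in 379, reversed in none and lost, as too close, in 17; this pair is one of the pairs counted for the class.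

Looking ahead to the next pair of this class, no correction is applied: the difference at B3LYP/def2-SVP is taken over at B3LYP-D3(BJ)/def2-SVP, and eight times out of ten that misses by 1.5 kcal/mol or less; the lower member stays the lower in 379 of 396 pairs that can be ranked; for a single reaction energy the median shift is 5.4 kcal/mol: at least twice a difference's 0.9 kcal/mol; whether either level is right in itself, these counts do not say.

This pair's own difference changes by 0.5 kcal/mol between the two settings, within the rule's 1.5 kcal/mol; and the trifluoromethyl member keeps the lower reaction energy from B3LYP/def2-SVP to B3LYP-D3(BJ)/def2-SVP.

How often such an estimate holds was counted on some computed cases of the class; for further cases it may hold less often.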